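Student: In `Fc1c(F)c(F)c([N:4]=[N+:5]=[N-:6])c(F)c1F.C[C:7]([N+](=O)[O-])=[CH2:2]>>C[C@@:7]1([N+](=O)[O-])[N:6]=[N:5][N:4](c2c(F)c(F)c(F)c(F)c2F)[CH2:2]1`, which bonds change, and what margin should I keep on the barrier of a further step of this kind?

Tutor: N4-C2 and N6-C7 are the two bonds to be made. No atom leaves its partner: C2-C7 drops to a single bond, and N4-N5 drops to a single bond. As drawn, from left to right, this step is a 1,3-dipolar cycloaddition of an azide to an alkene.

Let us take the two molecules in turn. The azide is pentafluorophenyl azide: a six-membered carbon ring with five fluorine atoms, and the sixth ring carbon bears N4. Two of those fluorine atoms stand on the ring carbons next to that carbon. From N4 the chain runs through N5, with a formal positive charge, to the terminal N6, with a formal negative charge.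

Now the alkene. One end of its double bond, C7, carries a methyl group and a nitro group. The other end, C2, is a methylene end with two hydrogens and no other group.

The new bonds pair the atoms in one particular way: N4, the nitrogen that bears the fluorinated ring, joins the methylene end C2, and the terminal N6 joins C7. The product has a five-membered ring running C7, N6, N5, N4, C2, and N5 and N6 carry no formal charge there. In that product C7 bears four different groups and is drawn in one configuration.

A solvent model enters by single points alone, on the geometries optimised in the gas phase; a barrier is counted from the separated molecules; barriers are told in electronic energy, at B3LYP-D3(BJ)/def2-SVP. In a conductor-like polarizable continuum model of acetonitrile this step's barrier is 11.5 kcal/mol; in the SMD (solvation model based on density) continuum model of acetonitrile it is 9.8 kcal/mol, and the shift is -1.7 kcal/mol. Taking the 647 counted steps of the class together, eight of ten shifts lie from -1.7 kcal/mol to -1.0 kcal/mol, around a median of -1.4 kcal/mol; this step, itself counted, lies at the lower edge of that span. With a further step of the class in view, the class's rule gives that step's barrier in the SMD model of acetonitrile as the one in the conductor-like model of acetonitrile less 1.4 kcal/mol, plus or minus 0.4 kcal/mol (so far does the span reach from its median); that margin is on the change of model alone. For the step at hand, 11.5 kcal/mol less 1.4 kcal/mol gives 10.1 kcal/mol, while the SMD model of acetonitrile gives 9.8 kcal/mol, and that leaves 0.3 kcal/mol, inside the margin; the barrier in the conductor-like model of acetonitrile, left as it is, lies 1.7 kcal/mol from the value computed in the SMD model of acetonitrile.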